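How long is the new bond at the saddle point, and how high does that saddle point sit?

Step as drawn: `CC(C)(C)/[C:7]([CH:2]=[CH2:3])=[CH:1]/[C:4](C)=[C:6]=O>>CC(C)(C)[C:7]1=[CH:2][CH2:3][C:6](=O)[C:4](C)=[CH:1]1`.

As drawn, from left to right, this step is a six-electron ring closure of a dienylketene to a cyclohexa-2,4-dienone.

Reading the labels: C6 is the ketene carbon, carrying the oxygen and double-bonded to C4. C4 has a methyl group and connects to C1. C1 is double-bonded to C7, and C7 carries the tert-butyl group. C2 hangs off C7 in the vinyl group, with C3 as its methylene end. The product has a six-membered ring.

One bond forms, C6-C3, and no bond breaks. Along the chain, C6-C4 drops to a single bond, C4-C1 rises to a double bond, C1-C7 drops to a single bond, C7-C2 rises to a double bond, and C2-C3 drops to a single bond.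

Open questions: how long is C6-C3 at the transition state, how far has it come, and how far have the chain bonds moved? Do the charges at its two ends shift as they meet?

Length comes straight from the geometry. The optimised structure has C6-C3 measuring 2.21 Å at the transition state, against C6-C3 measuring 1.52 Å at the product end of the path.

Bond orders are Wiberg bond orders in the IAO basis and charges are IAO charges, at B3LYP-D3(BJ)/def2-SVP. The saddle point has C6-C3 with a bond order of 0.27 at the transition state. Put as progress, C6-C3 has covered 26% of the way to its product bond order.

Now the chain. The calculation has C6-C4 with a bond order of 1.45, C1-C7 with a bond order of 1.56 and C2-C3 with a bond order of 1.63. Then come C4-C1 with a bond order of 1.24 and C7-C2 with a bond order of 1.22.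

Charges next. The ketene carbon has 0.42 e on C6 at the reactant end of the path, then 0.38 e on C6 at the transition state. The methylene end has -0.28 e on C3 at the reactant end of the path, then -0.32 e on C3 at the transition state.

Where does this point lie between reactant and product? This is an early transition state.

Is there any stop along the way? The path runs in one stage.

Now the energies. Barriers are counted from the reactant at its lowest located minimum; unless something else is named they are given in free energy (low modes after Grimme, 1 M), in the gas phase, at ωB97M-V/def2-TZVP//B3LYP-D3(BJ)/def2-SVP. The climb to the saddle point comes out as a 10.8 kcal/mol barrier in free energy (low modes after Grimme, 1 M) above the reactant at its lowest located minimum at ωB97M-V/def2-TZVP//B3LYP-D3(BJ)/def2-SVP in the gas phase.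

Where does the step end? Its end point is a -32.4 kcal/mol reaction energy in free energy (low modes after Grimme, 1 M) between the separate, relaxed molecules of the two sides at ωB97M-V/def2-TZVP//B3LYP-D3(BJ)/def2-SVP in the gas phase.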